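Which groups sit on or next to the reacting atoms of `N#C[C:2]#[N+:8][O-:1].N#C[C:7]1=[CH:6]CCC1=O>>N#C[C:2]1=[N:8][O:1][C@@H:6]2CCC(=O)[C@:7]12C#N`?

The step drawn here, read from left to right, is a 1,3-dipolar cycloaddition of a nitrile oxide to an alkene.

What does the nitrile oxide bring? In `N#C[C:2]#[N+:8][O-:1]` a cyano group sits on C2, and a triple bond joins this carbon to N8. N8 bears a formal plus charge. O1, bonded to N8, bears a formal minus charge.

What does the alkene bring? The molecule `N#C[C:7]1=[CH:6]CCC1=O` is a cyclopentenone, with five carbons in its ring: C7, C6, two methylene carbons and the ketone carbon. C7 bears a cyano group and is also bonded to the ketone carbon, so both groups stand at this end of the double bond. C6 bears one hydrogen and is bonded to a ring methylene carbon.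

Which atoms join? Two bonds form. C2-C7 is the new bond from the nitrile oxide carbon to the alkene carbon with the cyano group. O1-C6 is the new bond from the oxygen to the alkene carbon with the hydrogen.

What becomes of the bonds already present? C7-C6 drops to a single bond, and C2-N8, triple as drawn in the nitrile oxide, drops to a double bond. N8-O1 is drawn as a single bond on both sides of the arrow.

What is new in the product `N#C[C:2]1=[N:8][O:1][C@@H:6]2CCC(=O)[C@:7]12C#N`? A new ring closes through C2, N8, O1, C6 and C7, and it shares C6-C7 with the carbocycle. C7 now bears four carbons: C2, C6, the ketone carbon and the cyano carbon. C6 now bears O1 beside its hydrogen. The formal charges are gone, and C6 and C7 are drawn as stereocentres.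

Gas phase, electronic energies, barriers from the separated molecules; the geometries come from B3LYP-D3(BJ)/def2-SVP.

At B3LYP/def2-SVP this step's barrier is 20.6 kcal/mol, at B3LYP-D3(BJ)/def2-SVP 12.2 kcal/mol: a move by -8.4 kcal/mol. Of its class 1,453 steps are computed alike: for them that move has a median of -7.7 kcal/mol, and eight of ten lie between -9.1 kcal/mol and -6.3 kcal/mol: this step lies inside that span. What to allow for on a next step of this class computed alike: 1.4 kcal/mol around the barrier at B3LYP/def2-SVP with the class's median added, as in eight of ten or more of these steps. For this step too the sum came within the allowance: 12.9 kcal/mol, 0.7 kcal/mol from its barrier at B3LYP-D3(BJ)/def2-SVP.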